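`C[SiH:6](C)[CH2:3][C:4](c1c(F)c(F)c(F)c(F)c1F)=[O:5]`

Si6-O5 has to be made and Si6-C3 has to be broken: those are the two bonds to look for in `C[SiH:6](C)[CH2:3][C:4](c1c(F)c(F)c(F)c(F)c1F)=[O:5]>>C[SiH:6](C)[O:5][C:4](c1c(F)c(F)c(F)c(F)c1F)=[CH2:3]`. As drawn, from left to right, this step is a 1,3-shift of a silyl group from carbon to oxygen.

What do you have on the left? A ketone. Its carbonyl carbon is C4, double-bonded to O5, and C4 carries two further groups: a pentafluorophenyl ring and the methylene carbon C3. How many fluorines is that? Five, one on every ring carbon except the one bonded to C4. The ring takes no part in the bond changes: all its bonds stand the same on both sides of the arrow.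

Now look at C3. It bears two hydrogens and has two further bonds, one to C4 and one to silicon. What does that silicon, Si6, carry? Two methyl groups and one hydrogen, and its fourth bond is the one to C3. And O5? On the left it is bonded to C4 alone, and it has no bond to silicon. Notice that C3 and O5 are both attached to C4, so the two atoms that exchange the silicon are each one bond away from the same carbon.

Two further bonds change, and neither is made or broken outright. C3-C4 rises to a double bond. C4-O5 drops to a single bond.

What is new on the right? An enol ether: Si6 bears O5 in place of C3, O5 links Si6 to C4, and C3 is a methylene end with its two hydrogens.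

Gas phase, electronic energies, barriers from the reactant at its lowest located minimum; the geometries come from B3LYP-D3(BJ)/def2-SVP. From B3LYP-D3(BJ)/def2-SVP to ωB97M-V/def2-TZVP this step's barrier goes from 36.3 kcal/mol to 33.1 kcal/mol: by -3.2 kcal/mol. Its class, 83 steps computed alike, has a median of -3.5 kcal/mol for that change, with eight of ten from -4.1 kcal/mol to -2.8 kcal/mol: this step lies inside that span. Add the class's median to a barrier at B3LYP-D3(BJ)/def2-SVP: in eight of ten or more of these steps the sum lay within 0.7 kcal/mol of the barrier at ωB97M-V/def2-TZVP; on a next step of the class allow for as much. For this step the sum is 32.8 kcal/mol and the barrier at ωB97M-V/def2-TZVP 33.1 kcal/mol: 0.3 kcal/mol apart, within the allowance; taken as it is, the barrier at B3LYP-D3(BJ)/def2-SVP misses that at ωB97M-V/def2-TZVP by 3.2 kcal/mol; this step is itself among the 83 steps counted.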